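The forecaster thought first of what the ring would have to give up. The starting material is `C[c:4]1[n:9][cH:8][n:5](N)[cH:3]1`, a five-membered ring with a methyl group on C4 and an amino group on N5. The product is `C[C@@:4]12[N:9]=[CH:8][N@+:5]1(N)[CH-:3]2`. In it N5 is bonded to C4 across the ring, so the skeleton is now a three-membered ring of C4, N5 and C3 joined along one edge to a four-membered ring of C4, N9, C8 and N5. As drawn, N5 carries a positive formal charge and C3 a negative one.

The forecaster reasoned that the closure would destroy the cyclic delocalisation of the starting ring. It reasoned that two small fused rings would have to be paid for on top of that. The separation of charge was expected to add a further penalty. The forecaster argued that the amino group could not help the positive N5, and it thought that the methyl group on C4 would help only slightly. The carbanion at C3 was expected to stand alone, with no neighbouring group to take up its charge. From all this the forecaster concluded that the step should cost a great deal of energy, and that its barrier should lie above those of ordinary bond-forming steps.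

On the look of the saddle point, the forecaster reasoned that a closure of this costly kind should have a transition state close to the product. It expected that the distortion and the charge build-up would already be in place there, and that N5 and C4 would have come a good part of the way from their cross-ring distance toward a normal single bond.

Now to what the calculation gives, beginning with geometry. The reacting atoms C4, N5 and C3 form a ring of three atoms at the saddle point, and the path runs in one stage. The motion across the top shows up as a single imaginary frequency of 446i cm-1. The optimised saddle point has N5-C4 measuring 1.90 Å at the transition state, and the closed bicycle has N5-C4 measuring 1.53 Å at the product end of the path. On that distance, the blind forecast of 1.82 Å for N5-C4 at the transition state came out 0.08 Å too short, which counts as a hit.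

A word on definitions: bond orders are Wiberg bond orders in the IAO basis and charges are IAO charges. The new bond shows a bond order of 0.45 for N5-C4 at the transition state. Around it the three-membered ring has a bond order of 1.22 for C4-C3 and a bond order of 0.87 for N5-C3. On the other side of the molecule the computed structure has a bond order of 0.88 for C4-N9 and a bond order of 1.94 for C8-N9. The charges at the two ends of the new bond can be followed as well. The carbon goes from C4 with a charge of 0.07 e at the reactant end of the path to C4 with a charge of 0.31 e at the transition state. The nitrogen goes from N5 with a charge of 0.00 e at the reactant end of the path to N5 with a charge of -0.09 e at the transition state. The forecast that the charge build-up would already be in place there does not hold for N5, which turns slightly negative rather than positive. How far along is the new bond at the top? By the bond orders, N5-C4 has made 55% of its change in bond order. The blind forecast that the transition state would be late does not hold: this is a central transition state.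

What remains is the cost in energy. The convention is this: unless something else is named, an energy here is an electronic energy at B3LYP-D3(BJ)/def2-SVP in the gas phase, and a barrier is counted from the minimum at the reactant end of the path. From ring to bicycle the calculation finds a reaction energy in electronic energy between the minima at the two ends of the path at B3LYP-D3(BJ)/def2-SVP in the gas phase that comes to 117.5 kcal/mol. The climb to the saddle point comes out as a 128.7 kcal/mol barrier in electronic energy above the minimum at the reactant end of the path at B3LYP-D3(BJ)/def2-SVP in the gas phase. The blind forecast of 72.0 kcal/mol for the barrier in electronic energy above the minimum at the reactant end of the path at B3LYP-D3(BJ)/def2-SVP in the gas phase came out 56.7 kcal/mol too low.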